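Student: How does this ring open, and how high is the climb?

Tutor: Let's start with the drawing, `CC[C@@:2]1(C)[CH:5]=[CH:9][C:3]1=O>>CC/[C:2](C)=[CH:5]\[CH:9]=[C:3]=O`. On the left stands a four-membered ring. C2 carries an ethyl group and a methyl group and has no hydrogen. Its neighbour C3 bears the carbonyl oxygen, and C5 and C9 each carry one hydrogen and share the ring double bond. On the right the ring is gone. C2 keeps its ethyl and methyl groups but is now double-bonded to C5, and C3 sits between C9 and the oxygen, with a double bond to each.

Count the changes. C3-C2 breaks and no new bond forms between separate atoms. C9-C5 drops to a single bond, while C5-C2 and C3-C9 each rise to a double bond. As drawn, from left to right, this step is an electrocyclic ring opening of a cyclobutenone to a vinylketene.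

That leaves several open questions. How long is the breaking bond at the saddle point, and how far have the other bonds come? Does charge pile up at either end of the breaking bond? And what does the step cost?

Take the length. The calculation has a C3-C2 distance of 1.58 Å at the reactant end of the path and a C3-C2 distance of 2.12 Å at the transition state.

For the bonding, bond orders are Wiberg bond orders in the IAO basis and charges are IAO charges, at B3LYP-D3(BJ)/def2-SVP. The saddle point carries a C3-C2 bond order of 0.40 at the transition state, and C3-C2 has made 59% of its change in bond order. The three bonds that stay in the chain carry a C3-C9 bond order of 1.35, a C5-C2 bond order of 1.32 and a C9-C5 bond order of 1.42.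

Now the charges at the two ends of the breaking bond. C3 holds 0.37 e on C3 at the reactant end of the path and 0.38 e on C3 at the transition state. C2 holds -0.01 e on C2 at the reactant end of the path and -0.04 e on C2 at the transition state.

Where does the saddle point lie between the two ends? The transition state is central. Does anything stand on the way from ring to chain? The path has a single stage.

Now for your second question, the climb. The setting, unless another is named: electronic energy, ωB97M-V/def2-TZVP//B3LYP-D3(BJ)/def2-SVP, the gas phase, with a barrier measured from the reactant at its lowest located minimum. The calculation gives a 32.1 kcal/mol barrier at ωB97M-V/def2-TZVP//B3LYP-D3(BJ)/def2-SVP in the gas phase, in electronic energy, above the reactant at its lowest located minimum. The step ends with a reaction energy of -2.8 kcal/mol at ωB97M-V/def2-TZVP//B3LYP-D3(BJ)/def2-SVP in the gas phase, in electronic energy, between the reactant and the product, each at its lowest located minimum.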